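Notes to self. Reactant end of the path, every bond as drawn: `CS[C:7](=[S:5])[O:3][CH2:4]/[CH:1]=[CH:2]/c1cccc([N+](=O)[O-])c1`. C7 carries a sulfur with a methyl group, a double bond to S5 and a single bond to O3. O3 is joined to the methylene carbon C4, C4 to C1, and C1 has a double bond to C2, which holds the nitrophenyl ring.

Now the whole change as drawn: `CS[C:7](=[S:5])[O:3][CH2:4]/[CH:1]=[CH:2]/c1cccc([N+](=O)[O-])c1>>CS[C:7]([S:5][C@@H:2](c1cccc([N+](=O)[O-])c1)[CH:1]=[CH2:4])=[O:3]`. The step drawn here, read from left to right, is a [3,3] rearrangement of an O-allylic thiono compound to the S-allylic thiolo compound, drawn as one step. Reading left against right: S5-C2 forms and O3-C4 breaks. C1-C2 drops to a single bond and C4-C1 rises to a double bond. At C7 there is a similar swap: S5-C7 drops to a single bond and C7-O3 rises to a double bond. C4 ends up as a methylene end, and C2 carries sulfur, hydrogen, the nitrophenyl ring and the new vinyl group. The methyl-bearing sulfur and the nitrophenyl ring keep their own bonds on both sides. Two things to find out on the way: where the transition state lies, and how the two bonds time their change.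

Time for the path itself. Here the level is B3LYP-D3(BJ)/def2-SVP in the gas phase, energies are told in electronic energy and a barrier is measured from the minimum at the reactant end of the path, save where something else is named. The charges are IAO charges and the bond orders are of Wiberg's kind, in the IAO basis. S5-C2 and O3-C4 are the pair to watch: 3% of the way along the stretch of the path in which the bonds change, the electronic energy at B3LYP-D3(BJ)/def2-SVP in the gas phase lies 14.3 kcal/mol above the minimum at the reactant end of the path; S5-C2 measures 2.86 Å (bond order 0.05), O3-C4 measures 1.55 Å (0.80).

Where along the stretch does the transition state lie? The transition state lies at 34% of the stretch of the path in which the bonds change. The climb to that saddle point amounts to a 24.0 kcal/mol barrier above the minimum at the reactant end of the path, in electronic energy at B3LYP-D3(BJ)/def2-SVP in the gas phase. Right beside it, the calculation gives a 31.2 kcal/mol barrier above the minimum at the reactant end of the path, in electronic energy at ωB97M-V/def2-TZVP//B3LYP-D3(BJ)/def2-SVP in the gas phase. How far have the two bonds changed at that saddle point? The two forming and breaking bonds have made 46% of their change in bond order at the transition state, on average: by that measure (under 40% early, over 60% late) it is central; where it lies on the way, in per cent of the stretch, is another measure. As for its shape, the reacting atoms S5, C7, O3, C4, C1 and C2 form a ring of six atoms, a boat.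

Do S5-C2 and O3-C4 change together, or one after the other? Along the path O3-C4 changes before S5-C2. In figures, O3-C4 has made half of its change by 26% of the stretch of the path in which the bonds change, and S5-C2 has made half of its change by 55% of that stretch. The path runs in one stage.

Now S5-C2 and O3-C4 again: 96% of the way along the stretch of the path in which the bonds change, the electronic energy at B3LYP-D3(BJ)/def2-SVP in the gas phase lies 9.5 kcal/mol above the minimum at the reactant end of the path; S5-C2 measures 2.03 Å (bond order 0.83), O3-C4 measures 2.68 Å (0.02). The point at 96% of that stretch is not the path's end: its energy stands 13.9 kcal/mol above the minimum at the product end of the path. The calculation gives a -4.4 kcal/mol reaction energy between the minima at the two ends of the path, in electronic energy at B3LYP-D3(BJ)/def2-SVP in the gas phase.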